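`C[Si](C)(C)[C:4]#[CH:3].C[S:7][OH:1]`

You see a trimethylsilyl group on C4 and a methyl group on S7 in this drawing: `C[Si](C)(C)[C:4]#[CH:3].C[S:7][OH:1]>>C[Si](C)(C)[C:4](=[CH2:3])[S@:7](C)=[O:1]`. The step drawn here, read from left to right, is a syn addition of a sulfenic acid to an alkyne over five centres, giving the vinyl sulfoxide. What stands on the left? One molecule is the alkyne, with C3 as its terminal carbon and a triple bond between C3 and C4. The other is the sulfenic acid, in which the sulfur atom S7 is bonded to O1, and O1 bears the hydrogen H1. What stands on the right? A single molecule, the vinyl sulfoxide. Which bonds are new there? Two of them: C3-H1 forms, which gives C3 a methylene end, and C4-S7 forms, which places sulfur and silicon on one carbon. Which bond is gone? O1-H1 breaks. Two further bonds are drawn differently on the two sides. C3-C4 is triple on the left and double on the right, and the sulfur-oxygen bond is single on the left and double on the right. S7 is a stereocentre in the product, drawn with one configuration. In this class two molecules become one; energies, geometries and harmonic frequencies alike come from B3LYP-D3(BJ)/def2-SVP, gas phase; both reaction energies are taken between the separate, relaxed molecules of the two sides, the reactant side's energy being taken off the product side's. A correction of +2.7 kcal/mol leads from this step's reaction energy of -23.3 kcal/mol in electronic energy to -20.6 kcal/mol with zero-point energy. The correction is a change in zero-point energy, the energy that every vibration keeps even at absolute zero: one molecule made from two has more vibrations than the two had together. Across all classes, over 22,029 computed steps in which two molecules become one (none larger than 28 non-hydrogen atoms), the corrections have their median at +4.5 kcal/mol; +3.4 kcal/mol to +5.6 kcal/mol holds four in five; where no class is known, add 4.5 kcal/mol to the electronic reaction energy and keep a margin of 1.1 kcal/mol. That count is mostly of cycloadditions, though, and a whole class of any kind can lie outside its margin. The 289 steps counted for this class have their median correction at +2.9 kcal/mol, and four in five of the corrections lie between +2.7 kcal/mol and +3.1 kcal/mol; this step lies at the lower end of that range. The finer rule puts the reaction energy with zero-point energy of a further step of the class at its electronic reaction energy plus 2.9 kcal/mol, margin 0.2 kcal/mol, as far as that range reaches from the median; neither margin says how accurate a reaction energy is at this level: each measures the spread of the correction. For this step the count of molecules alone leads to -18.8 kcal/mol, the calculation to -20.6 kcal/mol: a gap of 1.8 kcal/mol, outside the count's margin of 1.1 kcal/mol. The class's rule, worked likewise: -23.3 kcal/mol plus 2.9 kcal/mol gives -20.4 kcal/mol, 0.2 kcal/mol from the computed -20.6 kcal/mol, inside the class's margin of 0.2 kcal/mol; the nearer estimate is the class's.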